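`C1CC[S:7]C1.C1CC1[C:2](=[O:8])[O:6][OH:1]`

S7-O1 forms, H1-O8 forms, O1-H1 breaks and O1-O6 breaks, and you read all four off this reaction: `C1CC[S:7]C1.C1CC1[C:2](=[O:8])[O:6][OH:1]>>C1CC[S:7](=[O:1])C1.C1CC1[C:2]([OH:8])=[O:6]`. The step drawn here, read from left to right, is an oxidation of a sulfide or thiophene at sulfur by a peracid.

What are the two molecules? On the left you have the sulfide, a saturated five-membered ring of four carbons and S7, with S7 bonded to two ring carbons and to nothing else. Its partner is the peracid. Start at C2: this carbon bears a cyclopropane ring, a three-membered ring of carbons, and it has a double bond to O8 and a single bond to O6. O6 is bonded to O1, and O1 carries H1. So you can trace a chain from C2 through O6 and O1 to H1, with the oxygen-oxygen link inside it.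

What happens at O1? This is the atom that changes partners. O1-O6 breaks, O1-H1 breaks, and S7-O1 forms. And where does H1 end up? H1-O8 forms, so the new partner of the hydrogen is the oxygen that carries the double bond to C2 on the left. Now look at C2 itself. C2-O8 drops to a single bond, and O6-C2 rises to a double bond.

What is new on the right? You have a sulfoxide, with O1 on S7 in the five-membered ring, and a carboxylic acid on the cyclopropane ring, with the former H1 on O8. Both rings stand intact on the two sides of the arrow.

Both barriers count from the separated molecules, at B3LYP-D3(BJ)/def2-SVP, with geometries and harmonic frequencies of that level, as ideal gases at 298.15 K and 1 atm each; in this class two molecules meet at the saddle point. The Gibbs free energy of activation is the electronic barrier plus the changes in zero-point energy and thermal enthalpy, plus the entropy term, which is minus the temperature times the change in entropy. 2.5 kcal/mol in electronic energy, 13.4 kcal/mol in free energy: a correction of +10.9 kcal/mol. The entropy term alone comes to +10.9 kcal/mol: at the saddle point two molecules move as one unit, and free motion has turned into vibration. Over 69 counted reactions of the class: a median of +10.5 kcal/mol, +9.8 kcal/mol to +11.9 kcal/mol for four in five; here it lies inside that range. What to try on a further reaction of the class: add 10.5 kcal/mol, allow a margin of 1.4 kcal/mol; at least four cases in five stayed inside that. Here: 2.5 kcal/mol plus 10.5 kcal/mol makes 13.0 kcal/mol, against 13.4 kcal/mol computed: 0.4 kcal/mol apart, inside the margin.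

How often such an estimate holds was counted on some computed cases of the class; for further cases it may hold less often.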